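In `C[N:7](C)[CH:5](C)C.C[C:2](N)=[O:3]>>C[C@:2](N)([O:3][CH:5](C)C)[N:7](C)C` the bonds that have to be made and broken are these: N7-C2 forms, C5-O3 forms, C5-N7 breaks. The steps classed with this one are steps that start from two molecules, taken from a public data set and computed anew; they share one pattern of bonds with it: a carbon-nitrogen bond forms, a carbon-oxygen bond forms, a carbon-nitrogen bond breaks and a carbon-oxygen double bond becomes a single bond. The sorting looks at the changing bonds and at which of them share an atom, at nothing beyond in the molecules; the members hold up to 10 non-hydrogen atoms.

The amine `C[CH:5](C)[N:7](C)C` is a tertiary amine with three carbon substituents on its nitrogen, N7: two methyl groups and one isopropyl group. C5 is the central carbon of that isopropyl group, bonded to N7, to two methyl groups and to one hydrogen. The partner `C[C:2](N)=[O:3]` is acetamide. Its carbonyl carbon, C2, bears a methyl group and an amino group in addition to the double bond to O3, and O3 is bonded to C2 alone. Neither molecule holds a ring or a formal charge.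

The two molecules combine into one, and the product holds every atom of both. N7 takes C2 as a partner in place of C5, C5 takes O3 in place of N7, and in the same step C2-O3 drops to a single bond. At the saddle point the reacting atoms N7, C2, O3 and C5 form a ring of four atoms. The product `C[CH:5](C)[O:3][C@:2](C)(N)[N:7](C)C` is new in its bonds N7-C2 and C5-O3. C2 now bears four different groups, the methyl group, the amino group, O3 and N7, and is drawn as a stereocentre. O3 now links C2 to C5, C5 bears O3, two methyl groups and its hydrogen, and N7 bears C2 and two methyl groups.

Both barriers count from the separated molecules, at B3LYP-D3(BJ)/def2-SVP, with geometries and harmonic frequencies of that level, as ideal gases at 298.15 K and 1 atm each; in this class two molecules meet at the saddle point. Three terms lead from the electronic barrier to the free energy of activation: zero-point energy, thermal enthalpy, and minus the temperature times the entropy, each as a change. In free energy the barrier of this step reads 82.3 kcal/mol, in electronic energy 66.8 kcal/mol: they differ by the correction, +15.5 kcal/mol. The entropy term alone comes to +15.8 kcal/mol: at the saddle point two molecules move as one unit, and free motion has turned into vibration. 120 steps of the class are counted: their median correction is +14.0 kcal/mol, and four of five run from +11.8 kcal/mol to +15.4 kcal/mol; this step's correction lies over that range. On a further step of the class add 14.0 kcal/mol to the electronic barrier and keep a margin of 2.2 kcal/mol: that held in at least four of five counted steps. Checked on this step itself: 80.8 kcal/mol from the rule, 82.3 kcal/mol from the calculation, a distance of 1.5 kcal/mol, inside the margin; the margin is the greater distance from the median to an end of the range, so a step past the end nearer the median may still fall inside it.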